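What happens to a direct transfer of two hydrogens onto an aldehyde when the group on the carbon beside the carbonyl carbon is swapped from a 3-furyl ring to the fluoro group?

The fluoro member is drawn as `[CH3:7][OH:4].FC[CH:5]=[O:2]>>[CH2:7]=[O:4].FC[CH2:5][OH:2]`, the 3-furyl member as `[CH3:7][OH:4].c1cc(C[CH:5]=[O:2])co1>>[CH2:7]=[O:4].c1cc(C[CH2:5][OH:2])co1`. In both, `[CH3:7][OH:4]` hands two hydrogens to the aldehyde and leaves as `[CH2:7]=[O:4]`. Two bonds form, H7-C5 and H4-O2; two break, H7-C7 and O4-H4. In the drawings C7-O4 gains double-bond character and C5-O2 drops to a single bond.

The changed group is on neither C5 nor O2. It hangs on the methylene carbon joined to C5, and that carbon gains and loses no bond as drawn. The change sits one atom beyond C5.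

Open points: does the barrier move at all? Does anything differ around C5 at the transition state? Where does the step end?

The setting, unless another is named: electronic energy, ωB97M-V/def2-TZVP//B3LYP-D3(BJ)/def2-SVP, the gas phase, with a barrier measured from the separated molecules. For the barrier itself, going from the 3-furyl member to the fluoro member lowers the barrier in electronic energy above the separated molecules at ωB97M-V/def2-TZVP//B3LYP-D3(BJ)/def2-SVP in the gas phase by 1.3 kcal/mol, from 30.3 kcal/mol to 29.0 kcal/mol.

Now the saddle points. Charges are IAO charges and bond orders are Wiberg bond orders in the IAO basis, at B3LYP-D3(BJ)/def2-SVP. H7-C5 is the bond to ask about: it forms on the atom joined to the methylene carbon. How far has it come beside H4-O2, H7-C7 and O4-H4 in each member? The calculation finds that H7-C5, H4-O2, H7-C7 and O4-H4 are about equally far along at the transition state of the fluoro member, and at the transition state of the 3-furyl member, H7-C5, H4-O2, H7-C7 and O4-H4 are about equally far along. As for the place of each saddle point on the path, the transition state is central in both members.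

C5 is also the one reacting atom bonded to the carbon that carries the group. What charge does it hold? The charge on C5 at the transition state of the 3-furyl member, 0.15 e, is more positive than that at the transition state of the fluoro member, 0.12 e. Away from C5, the two members are about the same in the mean share of their change in bond order that the four forming and breaking bonds have made, the charge on H7, the charge on C7, the charge on O4, the charge on H4, the charge on O2 and the synchronicity, all at the transition state.

Then the end of the step, where `OCCF` and `OCCc1ccoc1` stand as products. The reaction energy in electronic energy between the separate, relaxed molecules of the two sides at ωB97M-V/def2-TZVP//B3LYP-D3(BJ)/def2-SVP in the gas phase for the 3-furyl member, 3.4 kcal/mol, is higher than that for the fluoro member, 0.6 kcal/mol.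

One last entry for these notes, a second pair of barriers: the barrier in electronic energy above the separated molecules at B3LYP-D3(BJ)/def2-SVP in the gas phase for the fluoro member, 19.6 kcal/mol, is lower than that for the 3-furyl member, 21.3 kcal/mol.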